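`C[N+:5](C)(C)[N-:8][C:6](=[O:4])[c:3]1ccccn1`

Start with what is on the page. N5 carries three methyl groups and a formal positive charge, and it is bonded directly to N8, which carries the formal negative charge. N8 is also bonded to the acyl carbon C6, which bears the carbonyl oxygen O4. C6 in turn is attached to C3, a carbon of the six-membered pyridine ring, right next to the ring nitrogen. Here is the step as drawn: `C[N+:5](C)(C)[N-:8][C:6](=[O:4])[c:3]1ccccn1>>C[N:5](C)C.c1cc[c:3]([N:8]=[C:6]=[O:4])nc1`.

Reading across the arrow, one bond forms and two break. N8-N5 breaks, and trimethylamine goes off as a separate molecule. C3-C6 breaks and C3-N8 forms, so the pyridine ring ends up on nitrogen. C6-N8 rises to a double bond, and that gives the isocyanate on the right. The step drawn here, read from left to right, is a Curtius-type rearrangement of an N-acyl aminimide, the carbon group passing from the acyl carbon to nitrogen as the tertiary amine leaves.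

A chemist planning around this step wants to ask two things. How high is the barrier, and how much does the answer hang on the level chosen? What does the reaction energy come to on each of those levels?

The saddle point and the minima on both sides were optimised at B3LYP-D3(BJ)/def2-SVP, and every other level here is a single point on those structures. Unless something else is named, an energy here is an electronic energy at B3LYP-D3(BJ)/def2-SVP in the gas phase, and a barrier is counted from the reactant at its lowest located minimum. For the saddle point, the calculation finds a barrier in electronic energy above the reactant at its lowest located minimum at B3LYP-D3(BJ)/def2-SVP in the gas phase that comes to 32.3 kcal/mol. The reaction as a whole shows a -25.1 kcal/mol reaction energy in electronic energy between the separate, relaxed molecules of the two sides at B3LYP-D3(BJ)/def2-SVP in the gas phase.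

Now keep the basis set and take off the dispersion term, which leaves a barrier in electronic energy above the reactant at its lowest located minimum at B3LYP/def2-SVP//B3LYP-D3(BJ)/def2-SVP in the gas phase that comes to 30.4 kcal/mol. At B3LYP-D3(BJ)/def2-SVP, in electronic energy, the D3(BJ) dispersion term raises the barrier, counted from the reactant at its lowest located minimum, by 1.9 kcal/mol. For the whole reaction, that version has a -32.5 kcal/mol reaction energy in electronic energy between the separate, relaxed molecules of the two sides at B3LYP/def2-SVP//B3LYP-D3(BJ)/def2-SVP in the gas phase.

Next, put the dispersion term back and swap the basis set. This version has a barrier in electronic energy above the reactant at its lowest located minimum at B3LYP-D3(BJ)/6-31G(d)//B3LYP-D3(BJ)/def2-SVP in the gas phase that comes to 31.2 kcal/mol. Set against B3LYP-D3(BJ)/def2-SVP, B3LYP-D3(BJ)/6-31G(d)//B3LYP-D3(BJ)/def2-SVP lowers the barrier, counted from the reactant at its lowest located minimum, by 1.1 kcal/mol, both in electronic energy in the gas phase. Across the whole reaction it shows a -21.5 kcal/mol reaction energy in electronic energy between the separate, relaxed molecules of the two sides at B3LYP-D3(BJ)/6-31G(d)//B3LYP-D3(BJ)/def2-SVP in the gas phase.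

The last level changes both functional and basis set, and the saddle point then stands at a barrier in electronic energy above the reactant at its lowest located minimum at ωB97X-D/def2-TZVP//B3LYP-D3(BJ)/def2-SVP in the gas phase that comes to 34.6 kcal/mol. For the whole reaction, the calculation has a -26.1 kcal/mol reaction energy in electronic energy between the separate, relaxed molecules of the two sides at ωB97X-D/def2-TZVP//B3LYP-D3(BJ)/def2-SVP in the gas phase. Against the geometry's own level, the difference is this: set against B3LYP-D3(BJ)/def2-SVP, ωB97X-D/def2-TZVP//B3LYP-D3(BJ)/def2-SVP raises the barrier, counted from the reactant at its lowest located minimum, by 2.3 kcal/mol, both in electronic energy in the gas phase.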